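`[CH:7]#[N+:1][NH-:9].O=[N+]([O-])c1ccc([C:4]#[CH:6])cc1`

Two bonds have to be made in this reaction, and you can name their atoms at once: C7 and N9 of `[CH:7]#[N+:1][NH-:9]` must each find a partner among C4 and C6 of `O=[N+]([O-])c1ccc([C:4]#[CH:6])cc1`. Nothing has to break outright. C7-N1 and C4-C6 are drawn as triple bonds, and in the product each stands inside a new ring of five atoms.

What else can you read off the drawing? In the three-atom chain, N1 stands between C7 and N9. N1 carries a formal positive charge, N9 a formal negative one, and N1 takes no new partner. Both C7 and N9 carry a hydrogen. On the other molecule, C4 carries the benzene ring with the nitro group, and C6 carries a hydrogen.

How many ways can these four atoms pair up? Two, and each has its name. The substituted carbon at nitrogen path closes C7-C6 and N9-C4: written out, that is `[CH:7]#[N+:1][NH-:9].O=[N+]([O-])c1ccc([C:4]#[CH:6])cc1>>O=[N+]([O-])c1ccc(-[c:4]2[nH:9][n:1][cH:7][cH:6]2)cc1`. The substituted carbon at carbon path closes C7-C4 and N9-C6: written out, that is `[CH:7]#[N+:1][NH-:9].O=[N+]([O-])c1ccc([C:4]#[CH:6])cc1>>O=[N+]([O-])c1ccc(-[c:4]2[cH:7][n:1][nH:9][cH:6]2)cc1`. Now look at what you get. In `O=[N+]([O-])c1ccc(-[c:4]2[cH:6][cH:7][n:1][nH:9]2)cc1`, C4 is bonded to N9 and C6 within the ring. In `O=[N+]([O-])c1ccc(-[c:4]2[cH:7][n:1][nH:9][cH:6]2)cc1`, C4 is bonded to C6 and C7 within the ring, and N9 is bonded to C6.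

Three questions are open. How far have the new bonds come at each transition state? How high is each barrier? And do the two transition states differ in the way the two new bonds share the work?

You need a yardstick for the bonds: by bond order is meant the Wiberg bond order in the IAO basis, at B3LYP-D3(BJ)/def2-SVP. Walk the substituted carbon at nitrogen path to its transition state, where the reacting atoms form a ring of five atoms. There C7-C6 has covered 18% of the way to its product bond order at the transition state of the substituted carbon at nitrogen path, and N9-C4 has covered 12% of the way to its product bond order. Now do the same on the substituted carbon at carbon path, where the other pairing also gives a ring of five reacting atoms. C7-C4 has covered 16% of the way to its product bond order at the transition state of the substituted carbon at carbon path, and N9-C6 has covered 18% of the way to its product bond order. Where do these saddle points stand along their paths? The transition state is early in both paths.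

Now the heights. Both paths start from the same pair of molecules, `C#[N+][NH-]` and `C#Cc1ccc([N+](=O)[O-])cc1`. One convention covers every energy from here on: the level is ωB97M-V/def2-TZVP//B3LYP-D3(BJ)/def2-SVP in the gas phase and the energies are given in electronic energy, unless something else is named; a barrier is counted from the separated molecules. The calculation sets the two paths side by side: the barrier in electronic energy above the separated molecules at ωB97M-V/def2-TZVP//B3LYP-D3(BJ)/def2-SVP in the gas phase on the substituted carbon at nitrogen path, 7.7 kcal/mol, and that on the substituted carbon at carbon path, 8.7 kcal/mol, are about the same. How wide is the gap between them? The barrier in electronic energy above the separated molecules at ωB97M-V/def2-TZVP//B3LYP-D3(BJ)/def2-SVP in the gas phase of the substituted carbon at carbon path and that of the substituted carbon at nitrogen path lie 0.9 kcal/mol apart, which counts as about the same. Is there a verdict to give? The substituted carbon at nitrogen path and the substituted carbon at carbon path lie too close to name a winner. And the two products, set against the starting molecules? The reaction energy in electronic energy between the separate, relaxed molecules of the two sides at ωB97M-V/def2-TZVP//B3LYP-D3(BJ)/def2-SVP in the gas phase on the substituted carbon at nitrogen path, -111.5 kcal/mol, and that on the substituted carbon at carbon path, -111.5 kcal/mol, are about the same.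

Back to the transition states, one question at a time. How much bond change has each path made on arrival? The mean share of their change in bond order that the two forming bonds have made at the transition state of the substituted carbon at nitrogen path, 15%, and that at the transition state of the substituted carbon at carbon path, 17%, are about the same. How evenly do the two new bonds share that change? The synchronicity at the transition state of the substituted carbon at carbon path, 0.93, is larger than that at the transition state of the substituted carbon at nitrogen path, 0.78. Finally, set a second pair of barriers beside the pair you have seen: the barrier in electronic energy above the separated molecules at B3LYP-D3(BJ)/def2-SVP in the gas phase on the substituted carbon at carbon path, 5.9 kcal/mol, is higher than that on the substituted carbon at nitrogen path, 4.0 kcal/mol.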